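A: The forecaster saw only the structures, the bonds that change, the level, the medium and what was asked. Every number of the calculation stayed hidden from it.

B: Then start where it started. What is drawn?

A: The reaction as drawn is `CC(C)O[C:9]1=[CH:4][C@H:2](C)[S:6](=O)(=O)[CH2:8]1>>CC(C)O[C:9](/[CH:4]=[CH:2]/C)=[CH2:8].O=[S:6]=O`. The step drawn here, read from left to right, is a cheletropic loss of sulfur dioxide from a 3-sulfolene to a diene.

B: Read the left side for me, atom by atom.

A: The reactant is a five-membered ring. S6 carries two oxygens and is bonded to C2 and C8. C2 bears one hydrogen and a methyl group, and C8 is a methylene. C4 and C9 share the ring double bond, and C9 bears the isopropoxy group.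

B: And the right side?

A: Sulfur dioxide leaves as a separate molecule. C2-S6 and C8-S6 break. C2-C4 rises to a double bond, C9-C8 rises to a double bond, and C4-C9 drops to a single bond. The four carbons end as a diene that keeps the methyl group and the isopropoxy group.

B: What did the forecaster build its barrier from?

A: The forecaster reasoned that the price would lie in stretching the two carbon-sulfur bonds. It thought that the growing conjugation across the four carbons and the opening of the ring would repay part of that price. The forecaster expected the isopropoxy group on C9 to stabilise the partly formed pi system and to trim the barrier slightly. From these terms it guessed a figure for the barrier.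

B: Did it treat the two carbon-sulfur bonds alike?

A: The forecaster pictured the two bonds stretching in concert but unequally. It reasoned that the methyl group on C2 would stabilise incipient radical character better than the bare methylene at C8 could. C2-S6 should therefore be the longer bond at the transition state, with C8-S6 expected to be the shorter.

B: And the position of the saddle point along the coordinate?

A: The forecaster reasoned that the sulfur-oxygen framework would stay intact and that the electronic energy change would be only modestly uphill. It concluded that the transition state should sit near the middle of the coordinate.

B: Now the computed path. Where do the two bonds begin?

A: The path begins with a C2-S6 distance of 1.86 Å at the reactant end of the path and a C8-S6 distance of 1.83 Å.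

B: Take C2-S6 at the saddle point.

A: The optimised structure has a C2-S6 distance of 2.40 Å at the transition state. The forecast of 2.55 Å for C2-S6 was 0.15 Å too long, which counts as a hit.

B: Now C8-S6.

A: That same structure has a C8-S6 distance of 2.03 Å. The forecast of 2.30 Å for C8-S6 was 0.27 Å too long.

B: Distances are one measure. How far have the bonds come in electronic terms?

A: Charges are IAO charges and bond orders are Wiberg bond orders in the IAO basis, at B3LYP-D3(BJ)/def2-SVP. The saddle point carries C2-S6 with a bond order of 0.31 at the transition state and C8-S6 with a bond order of 0.55. C2-S6 has made 58% of its change in bond order, while C8-S6 has made 32% of its change in bond order. On average the two breaking bonds stand at 45% of their change in bond order. The blind forecast that the transition state would be central holds: the saddle point is central. Along the path the bonds change in one stage.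

B: What of the carbons that become the diene?

A: That chain shows C2-C4 with a bond order of 1.37 at the transition state, C9-C8 with a bond order of 1.16 and C4-C9 with a bond order of 1.45.

B: Which atoms should I watch for charge?

A: Sulfur and its two carbon neighbours. S6 carries a charge of 1.90 e on S6 at the reactant end of the path and then a charge of 1.54 e on S6 at the transition state. C2 carries a charge of -0.27 e on C2 at the reactant end of the path and then a charge of -0.12 e on C2 at the transition state. C8 carries a charge of -0.47 e on C8 at the reactant end of the path and then a charge of -0.43 e on C8 at the transition state.

B: Turn to the energies. What do they refer to?

A: Unless something else is named, an energy here is an electronic energy at PBE0-D3(BJ)/def2-TZVP on geometries from B3LYP-D3(BJ)/def2-SVP in the gas phase, and a barrier is counted from the reactant at its lowest located minimum. The step as a whole comes with a reaction energy of 24.2 kcal/mol in electronic energy between the separate, relaxed molecules of the two sides at PBE0-D3(BJ)/def2-TZVP//B3LYP-D3(BJ)/def2-SVP in the gas phase.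

B: Does a continuum medium move the barrier?

A: Going from the gas phase to the SMD (solvation model based on density) continuum model of acetonitrile at B3LYP-D3(BJ)/def2-SVP, in electronic energy, moves the barrier, counted from the reactant at its lowest located minimum, by 0.6 kcal/mol, which counts as about the same. For the other medium, going from the gas phase to the SMD (solvation model based on density) continuum model of toluene at B3LYP-D3(BJ)/def2-SVP, in electronic energy, moves the barrier, counted from the reactant at its lowest located minimum, by 0.2 kcal/mol, which counts as about the same.

B: And the height itself, across the methods?

A: With the saddle point and the minima on both sides kept as optimised at B3LYP-D3(BJ)/def2-SVP, the barrier in electronic energy above the reactant at its lowest located minimum in the gas phase comes to 17.5 kcal/mol at B3LYP-D3(BJ)/def2-SVP, 19.9 kcal/mol at B3LYP/6-31G(d), 19.8 kcal/mol at B3LYP-D3(BJ)/6-31G(d), 26.2 kcal/mol at ωB97X-D/6-311+G(d,p) and 28.6 kcal/mol at PBE0-D3(BJ)/def2-TZVP. The blind forecast of 32.0 kcal/mol for the barrier in electronic energy above the reactant at its lowest located minimum at PBE0-D3(BJ)/def2-TZVP//B3LYP-D3(BJ)/def2-SVP in the gas phase was 3.4 kcal/mol too high. With the geometries unchanged, a better level, ωB97M-V/def2-TZVP, gives this step a barrier of 31.2 kcal/mol and a reaction energy of +17.0 kcal/mol.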